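The question is which bonds change in `C[C:1](F)=[C:6]=O.C[C:9]1=[CH:5]C1>>C[C@:1]1(F)[C:6](=O)[C@H:5]2C[C@@:9]12C` and what barrier the calculation assigns to this step. In `C[C:1](F)=[C:6]=O`, C1 carries a fluorine atom and a methyl group and is doubly bonded to C6. C6 carries only its oxygen beyond that, also by a double bond, so two double bonds meet at C6. In `C[C:9]1=[CH:5]C1`, C5 and C9 are doubly bonded to each other inside a three-membered ring, and the third ring atom is a methylene carbon joined to each of them. C9 carries a methyl group and C5 carries one hydrogen.

As drawn, from left to right, this step is a [2+2] cycloaddition of a ketene with an alkene to a cyclobutanone.

Two bonds form between the molecules. C1-C9 forms between the carbon bearing fluorine and the ring carbon bearing methyl. C6-C5 forms between the carbon bearing oxygen and the ring carbon bearing hydrogen. The two atoms with methyl groups thus become neighbours, and C6 is bonded to the atom with the hydrogen. Within the molecules, C1-C6 drops to a single bond, and C5-C9 drops to a single bond. No bond breaks as drawn, and the carbon-oxygen double bond is drawn on both sides of the arrow.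

What is new in the product is a four-membered ring of C1, C6, C5 and C9, with C6 as its carbonyl carbon. This ring shares one edge, the single bond between C5 and C9, with the three-membered ring, so the product is bicyclic. C1 now bears fluorine, methyl and two ring bonds, while C9 and C5 each belong to both rings. The product is drawn with defined configuration at C1, C5 and C9.

In this class two molecules meet at the saddle point; level, geometries and harmonic frequencies: B3LYP-D3(BJ)/def2-SVP; ideal gases, 298.15 K, 1 atm each; barriers count from the separated molecules. From electronic to Gibbs free energy a barrier adds three changes: zero-point energy, thermal enthalpy, and entropy times minus the temperature. The barrier goes from 4.7 kcal/mol in electronic energy to 18.2 kcal/mol in free energy: by +13.5 kcal/mol. The entropy term alone comes to +13.2 kcal/mol: at the saddle point two molecules move as one unit, and free motion has turned into vibration. 86 reactions of the class are counted: their median correction is +14.1 kcal/mol, and four of five run from +12.9 kcal/mol to +14.9 kcal/mol; here it lies inside that range. A margin of 1.2 kcal/mol around the electronic barrier plus 14.1 kcal/mol took in at least four in five of these reactions: keep it for a further reaction. For this reaction the sum is 18.8 kcal/mol, the computed barrier 18.2 kcal/mol: a gap of 0.6 kcal/mol, inside the margin.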